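How high is the barrier of the step `c1(nccc(n1)Oc1c(C)cc(cc1C)C#N)S(=O)(CC(=O)N(C[CH:2]=[CH2:7])c1[c:5]cc(cc1F)C#N)=O>>Fc1cc(c[c:5]2[C@H:2](CN(C(=O)CS(=O)(=O)c3nccc(n3)Oc3c(cc(cc3C)C#N)C)c21)[CH2:7])C#N`, and how long is the forming bond at its transition state?

C5 carries the unpaired electron on the aryl ring and stands next to the ring carbon that bears the amide nitrogen. The fluorine sits on the other carbon beside that nitrogen-bearing carbon, and the cyano group sits on the ring carbon two atoms from C5. The same nitrogen carries the allyl group, whose inner carbon C2 is double-bonded to the terminal C7. C2-C5 forms, and C7-C2 drops to a single bond. In the product, C7 is the radical carbon. In kind, the step is a five-membered ring closure by an aryl radical onto an allyl group.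

The forecaster reasoned that an aryl radical with its electron in a sigma orbital should be highly reactive. It reasoned that the new bond should be much stronger than the lost pi bond, so the transition state should be early. The forecaster expected the cyano group to help the attack a little. It thought that the fluorine and the amide would twist the aryl ring, and closure should press the carbonyl group toward the fluorine. Freezing the allyl rotors should add an entropic cost. The forecaster expected C2-C5 to remain long beyond a normal single bond, while the short tether should keep it from being extremely long.

Now the geometry. The alkene shows C7-C2 of length 1.33 Å in the path's first minimum. Next come C7-C2 measuring 1.35 Å at the saddle and C2-C5 measuring 2.30 Å at the transition state. The guess of 2.30 Å for C2-C5 is exactly the calculated value. Beside these stand C2-C5 measuring 1.52 Å at the path's product end and C7-C2 measuring 1.48 Å at the path's product end.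

Now the energy. Numbers mean gas-phase free energy (1 atm, 298 K, Grimme's treatment of low modes), measured from the minimum on the reactant side. The neural network potential OrbMol v2 provided the coordinates and energies. The step has a barrier that comes to 2.8 kcal/mol. The blind forecast of 7.0 kcal/mol for the barrier lies 4.2 kcal/mol over the calculated value. Its balance is a reaction energy that comes to -33.5 kcal/mol from the first minimum to the last. The barrier is that of one initial conformer. The potential aims to copy ωB97M-V/def2-TZVPD.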